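Student: How far does the barrier for turning this methyl-substituted ring into the acetyl-substituted small ring depend on the level that is named beside it?

Tutor: Let us begin with the structures as drawn. The reactant `C[c:8]1[o:1][cH:5][n:3][cH:6]1` is a ring of five atoms. C8 carries the methyl group and is bonded to O1 on one side and to C6 on the other. C6 bears a hydrogen and is bonded to N3. C5, which also bears a hydrogen, stands between N3 and O1. The product `C[C:8](=[O:1])[C@@H:6]1[N:3]=[CH:5]1` is a ring of three atoms, C6, N3 and C5, and C6 carries an acetyl group built from C8, O1 and the methyl group.

From that comparison the bond changes can be read off. C5-O1 breaks, which opens the large ring. C6-C5 forms, which closes the small one. C8-O1 rises to a double bond and becomes the carbonyl group of the product, while C8-C6 drops to a single bond. At the saddle point four of the five labelled atoms form a ring, and a bond that changes in its computed order, though not in the Kekulé drawing, lies outside it.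

Now energies come in, and they need a convention: the level is B3LYP-D3(BJ)/def2-SVP in the gas phase and the energies are given in electronic energy, unless something else is named; a barrier is counted from the minimum at the reactant end of the path. The saddle point and the minima on both sides were optimised there, and the other two levels are single points on those structures.

Two things are open. What does leaving the geometry's own level do to the barrier? And how high is the barrier at each level?

The shifts come before the barriers. With the same basis set kept, going from B3LYP-D3(BJ)/def2-SVP to B3LYP/def2-SVP//B3LYP-D3(BJ)/def2-SVP, in electronic energy in the gas phase, moves the barrier, counted from the minimum at the reactant end of the path, by 0.2 kcal/mol, which counts as about the same. For the remaining level, going from B3LYP-D3(BJ)/def2-SVP to M06-2X/def2-TZVP//B3LYP-D3(BJ)/def2-SVP, in electronic energy in the gas phase, moves the barrier, counted from the minimum at the reactant end of the path, by 0.5 kcal/mol, which counts as about the same.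

With the shifts said, the barriers themselves can be set out in that order of levels: keeping the structures of the saddle point and of the minima on both sides as B3LYP-D3(BJ)/def2-SVP gave them, the barrier in electronic energy above the minimum at the reactant end of the path in the gas phase is 90.6 kcal/mol at B3LYP-D3(BJ)/def2-SVP, 90.7 kcal/mol at B3LYP/def2-SVP and 91.1 kcal/mol at M06-2X/def2-TZVP.

The reaction energies belong to a paragraph of their own. At the geometry's own level the step has a reaction energy in electronic energy between the minima at the two ends of the path at B3LYP-D3(BJ)/def2-SVP in the gas phase that comes to 43.6 kcal/mol. The next level yields a reaction energy in electronic energy between the minima at the two ends of the path at B3LYP/def2-SVP//B3LYP-D3(BJ)/def2-SVP in the gas phase that comes to 43.7 kcal/mol. The remaining single points give a reaction energy in electronic energy between the minima at the two ends of the path at M06-2X/def2-TZVP//B3LYP-D3(BJ)/def2-SVP in the gas phase that comes to 41.3 kcal/mol.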